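Look at the labels in `C[C:9](Cl)=[C:7]=O.CC(C)[CH:1]=[O:4]>>CC(C)[C@H:1]1[C@@:9](C)(Cl)[C:7](=O)[O:4]1`: which bonds have to be made, and which have to give way?

As drawn, from left to right, this step is a [2+2] cycloaddition of a ketene with a carbonyl compound to a beta-lactone.

Two bonds form: C9-C1 and C7-O4. And what gives way? C9-C7 drops to a single bond, and C1-O4 drops to a single bond. No bond breaks outright, and that is why one molecule stands on the right.

What are you starting from? On the left you have the ketene `C[C:9](Cl)=[C:7]=O`. Its C7 is the central carbon of a cumulated system, double-bonded both to C9 and to an oxygen, and C9 carries a methyl group and a chlorine. Its partner is the aldehyde `CC(C)[CH:1]=[O:4]`, where C1 carries one hydrogen and an isopropyl group and is double-bonded to O4.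

And what do you find on the right? The product `CC(C)[C@H:1]1[C@@:9](C)(Cl)[C:7](=O)[O:4]1` is a lactone with a four-membered ring. That ring runs from C1 to C9, on to C7, on to O4 and back to C1. C7 is now a carbonyl carbon, bonded to the ring oxygen O4. C1 and C9 are stereocentres, and the drawing fixes the configuration at both.

The energies are electronic, in the gas phase; the two levels differ in how the energy is computed, not in the structures: the geometries are those of B3LYP-D3(BJ)/def2-SVP; a reaction energy is the difference between the separate, relaxed molecules of the two sides.

This step's reaction energy is -38.5 kcal/mol at M06-2X/def2-TZVP and -40.5 kcal/mol at ωB97M-V/def2-TZVP: a shift of -2.0 kcal/mol.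

In this class, with 383 steps counted, the shift has its median at -1.7 kcal/mol; -2.2 kcal/mol to -1.2 kcal/mol holds eight of ten; among those counted, this step lies inside that span.

Given a further step of the class, the estimate of the reaction energy at ωB97M-V/def2-TZVP is the value at M06-2X/def2-TZVP less 1.7 kcal/mol, allowing 0.5 kcal/mol (how far that span reaches from its median); the margin is on the shift between the two levels alone, not on how accurate either level is.

Applied to this step, the rule turns -38.5 kcal/mol into -40.2 kcal/mol (less 1.7 kcal/mol), against -40.5 kcal/mol at ωB97M-V/def2-TZVP, 0.3 kcal/mol away, inside the margin.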